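Start with the groups on the reacting atoms, all of them readable from the drawing: `[CH:4]#[N+:9][S-:8].C/[CH:1]=[N:3]/c1ccc(Cl)cc1>>C[C@@H:1]1[S:8][N:9]=[CH:4][N:3]1c1ccc(Cl)cc1`. As drawn, from left to right, this step is a 1,3-dipolar cycloaddition of a nitrile sulfide to an imine. On the left stand two separate molecules. One of them, `[CH:4]#[N+:9][S-:8]`, is the parent nitrile sulfide: a three-atom chain of C4, N9 and S8, with a formal plus charge on N9 and a formal minus charge on S8. Its carbon end, C4, carries a single hydrogen and no other group. S8 has no substituent at all. The other, `C/[CH:1]=[N:3]/c1ccc(Cl)cc1`, is an imine whose double bond N3-C1 has a methyl group and a hydrogen on C1 and a para-chlorophenyl ring on N3. On the right stands one molecule, `C[C@@H:1]1[S:8][N:9]=[CH:4][N:3]1c1ccc(Cl)cc1`, a neutral five-membered ring with no formal charges. Two bonds form: C4-N3 joins the carbon end of the chain to the imine nitrogen, and S8-C1 joins the sulfur end to the imine carbon. No connection is gone outright on the product side. C4-N9 drops to a double bond from the triple bond drawn on the left, and N3-C1 drops to a single bond. C1 becomes a stereocentre, drawn as a single enantiomer. A single level serves throughout, B3LYP-D3(BJ)/def2-SVP in the gas phase, for geometries and harmonic frequencies too; throughout this class two molecules become one; each reaction energy is the difference between the separate, relaxed molecules of the two sides: what the product side has, less what the reactant side has. The electronic reaction energy of this step, -44.0 kcal/mol, becomes -39.0 kcal/mol with zero-point energy: the correction amounts to +5.0 kcal/mol. The correction is a change in zero-point energy, the energy that every vibration keeps even at absolute zero: two molecules end as one, so free motion has turned into further vibrations, and the product side holds more zero-point energy. Whatever the class, over 22,029 computed steps in which two molecules become one, the largest with 28 non-hydrogen atoms, the corrections have their median at +4.5 kcal/mol; +3.4 kcal/mol to +5.6 kcal/mol holds four in five; for a similar step of a class not counted here: add 4.5 kcal/mol to its electronic reaction energy; margin 1.1 kcal/mol. That count is mostly of cycloadditions, though, and a whole class of any kind can lie outside its margin. Set apart as this class, 69 counted steps show a median correction of +3.9 kcal/mol, with +3.4 kcal/mol to +4.7 kcal/mol for four in five; this step lies over that range. With the class known, add 3.9 kcal/mol to a further step's electronic reaction energy to get the one with zero-point energy, with a margin of 0.8 kcal/mol, as far as that range reaches from the median; a margin here is on the correction alone, not on the reaction energy's own accuracy. This step by the coarser rule: -39.5 kcal/mol, against -39.0 kcal/mol from the calculation, a gap of 0.5 kcal/mol, inside that rule's margin of 1.1 kcal/mol. The class's rule on this step: -44.0 kcal/mol plus 3.9 kcal/mol gives -40.1 kcal/mol, 1.1 kcal/mol from the computed -39.0 kcal/mol, outside the class's margin of 0.8 kcal/mol; on this step the rule by the count of molecules is the closer of the two.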